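`[NH:6]([c:5]1sc2c(c1C#N)CCCC2)[C:2](=[O:4])[CH2:7][CH2:3]c1cccs1`

We begin at the bond C2-N6, which joins the carbonyl carbon C2 to the amide nitrogen N6, and we put the whole molecule on the board: `[NH:6]([c:5]1sc2c(c1C#N)CCCC2)[C:2](=[O:4])[CH2:7][CH2:3]c1cccs1`

N6 carries H6 and the ring carbon C5, while C2 carries O4 and the methylene C7. C5 belongs to a thiophene fused to a cyclohexene ring, with a nitrile on the neighbouring ring carbon, and the chain through C7 and C3 ends in a second thiophene. What happens here is a rotation about the carbon-nitrogen bond of an N-aryl amide. We keep the drawing in front of us as we turn to the source of our numbers. The origin of both energies and geometries is OrbMol v2, a neural network potential. First, though, we retell the blind forecast made from the drawing alone.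

The forecaster took C2-N6 for an amide bond with partial double-bond character and reasoned that the twist had to break the overlap of the nitrogen lone pair with the carbonyl. The electron-poor thiophene on N6, with its nitrile, seemed ready to take up the freed lone pair at the transition state, and this promised to stabilise the twisted form and trim the cost of a plain secondary amide. The start looked flat and conjugated, with C5 beside O4 and a favourable contact between the ring sulfur and O4 that deepened it and gave back part of the saving. The end put the ring on the same side as C7, where crowding forced it to twist and lose both conjugation and the sulfur contact, and the forecaster placed this form uphill of the start. At the transition state the forecaster pictured the axis stretching towards a single bond as the nitrogen pyramidalised, with donation into the thiophene holding it slightly short of a fully isolated value.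

Now we open the calculation. Energies are gas-phase electronic energy, counted from the first minimum. We find a 19.8 kcal/mol barrier. The path was followed from one initial conformer. The forecast of 16.5 kcal/mol for the barrier was 3.3 kcal/mol too low. The step ends 4.6 kcal/mol above its start, and we write down 15.2 kcal/mol for the reverse step. On end minus start the forecaster said 5.0 kcal/mol, which is 0.4 kcal/mol too high. The potential approximates ωB97M-V with def2-TZVPD. Next we walk around the axis atom by atom. The side of O4 is held by C5 in the starting form and by H6 in the final form. We track the two torsions at the axis together, taking H6 first and C5 second. The torsion O4-C2-N6-H6 runs from about -170° in the starting form to 66° at the top of the barrier and to about -5° in the final form. The torsion O4-C2-N6-C5 passes from about -10° in the starting form to -59° at the top of the barrier and to about -170° in the final form. At the top of the barrier both groups on N6 lean toward O4, one on each face of the carbonyl plane. Now we read the axis itself. In the starting form C2-N6 is 1.37 Å, at the top of the barrier 1.47 Å, in the final form 1.38 Å. The forecast of 1.43 Å for the axis at the saddle point came out 0.04 Å too short. Then we check the nitrogen and the carbonyl. In the starting form the sum of the three bond angles at N6 is 358°, at the top of the barrier about 335°, in the final form 358°, and C2-O4 moves from 1.21 Å in the starting form to 1.20 Å at the top of the barrier and to 1.21 Å in the final form. We finish with the bonds on either side of the amide. A turn about C5-N6 comes with the motion. C2-C7 turns as well on the way, and at the top of the barrier the torsion N6-C2-C7-C3 comes to -174°; it is about -90° in the starting form and about -115° in the final form. We mark one last item on the board. Only one of the two ways over the top was followed.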